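Notes to self on the step `CC[c:2]1o[cH:5][cH:3][cH:7]1.C[N:9]=[O:1]>>CC[C@@:2]12O[C@@H:5]([CH:3]=[CH:7]1)[O:1][N:9]2C`. Read the groups off the drawing to begin with. In `CC[c:2]1o[cH:5][cH:3][cH:7]1` the ethyl group sits on C2, next to the ring oxygen; C5, on the other side of that oxygen, carries only a hydrogen, and so do C3 and C7. In `C[N:9]=[O:1]` the methyl group sits on N9, and O1 has nothing else attached. The furan is a ring of five atoms as drawn.

What has to happen: C2-N9 forms and C5-O1 forms. C7-C3 rises to a double bond, while C2-C7 drops to a single bond, C3-C5 drops to a single bond and N9-O1 drops to a single bond. At the transition state the reacting atoms form a ring of six atoms, and the shape is endo. The product is `CC[C@@]12C=C[C@@H](ON1C)O2`.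

Open questions: how high is the barrier of this one saddle point, and how does the number depend on the kind of energy quoted?

Convention for everything below: barriers are counted from the separated molecules; unless something else is named they are given in electronic energy, in the gas phase, at ωB97M-V/def2-TZVP//B3LYP-D3(BJ)/def2-SVP. On that footing the saddle point has a barrier in electronic energy above the separated molecules at ωB97M-V/def2-TZVP//B3LYP-D3(BJ)/def2-SVP in the gas phase that comes to 16.7 kcal/mol.

Now walk through the kinds of energy. With the vibrational ground level included, going from electronic energy to electronic energy with zero-point energy at B3LYP-D3(BJ)/def2-SVP in the gas phase raises the barrier, counted from the separated molecules, by 2.2 kcal/mol. For the thermal step, going from electronic energy to enthalpy at B3LYP-D3(BJ)/def2-SVP in the gas phase moves the barrier, counted from the separated molecules, by 0.9 kcal/mol, which counts as about the same. The saddle point then shows a barrier in enthalpy above the separated molecules at ωB97M-V/def2-TZVP//B3LYP-D3(BJ)/def2-SVP in the gas phase that comes to 17.6 kcal/mol. Next in line is a barrier in free energy (harmonic, 1 atm) above the separated molecules at ωB97M-V/def2-TZVP//B3LYP-D3(BJ)/def2-SVP in the gas phase that comes to 32.5 kcal/mol.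

What about the soft vibrations? The treatment after Grimme gives every vibration an entropy between that of a harmonic oscillator and that of a free rotor, closer to the rotor the softer the vibration is, while zero-point energy and enthalpy stay harmonic. With this treatment the calculation arrives at a barrier in free energy (low modes after Grimme, 1 atm) above the separated molecules at ωB97M-V/def2-TZVP//B3LYP-D3(BJ)/def2-SVP in the gas phase that comes to 32.4 kcal/mol.

The remaining item is the standard state, and for it I write down a barrier in free energy (low modes after Grimme, 1 M) above the separated molecules at ωB97M-V/def2-TZVP//B3LYP-D3(BJ)/def2-SVP in the gas phase that comes to 30.5 kcal/mol.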